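Bonds to make and break, straight off the drawing: `CC(=O)OC[C:4](=[C:3]=[O:2])[C:9](C)=[O:7].C[C:6]#[CH:10]>>CC(=O)OC[c:4]1[c:3](=[O:2])[cH:10][c:6](C)[o:7][c:9]1C`. As drawn, from left to right, this step is a [4+2] cycloaddition of an alpha-oxoketene with an alkyne to a 4H-pyran-4-one.

Two bonds form: O7-C6 and C3-C10. Nothing breaks outright: every pair of atoms bonded on the left is still bonded on the right, and the rest of the change is in bond multiplicity. O7-C9 drops to a single bond, C4-C3 drops to a single bond, and C9-C4 rises to a double bond. The triple bond C6-C10 is a double bond in the product.

Now the molecules, for later me. The first partner is the ketene: C3 is its central carbon, double-bonded to O2 and to C4. C4 carries two groups: an acetoxymethyl group, meaning a methylene whose oxygen bears an acetyl, and the ketone carbon C9, which has a methyl and the double bond to O7. The second partner is propyne: C6 is the alkyne carbon with the methyl, C10 the one with the hydrogen.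

The product is a single ring compound. Its ring has six members, five carbons and one oxygen. O7 is the ring oxygen, bonded to C9 and C6. C3 is the ring ketone carbon, bonded to C4 and C10, with O2 outside the ring.

One set of geometries, optimised at B3LYP-D3(BJ)/def2-SVP, serves both levels; a reaction energy is the difference between the separate, relaxed molecules of the two sides; the comparison is of electronic energies in the gas phase. At B3LYP/def2-SVP this step's reaction energy is -57.8 kcal/mol; at B3LYP-D3(BJ)/def2-SVP it is -63.8 kcal/mol; that is a shift of -6.0 kcal/mol. For this class (277 counted steps), shifts run from -7.2 kcal/mol to -4.8 kcal/mol in eight cases of ten, with a median of -6.0 kcal/mol; this step, one of those counted, lies inside that span. Given a further step of the class, take 6.0 kcal/mol off the value at B3LYP/def2-SVP, and the result estimates its reaction energy at B3LYP-D3(BJ)/def2-SVP, allowing 1.2 kcal/mol (how far the span above reaches from its median); it is the shift's spread that the margin measures: how near either level comes to the true value is another matter. Worked on this step, -57.8 kcal/mol less 6.0 kcal/mol makes -63.8 kcal/mol: the value at B3LYP-D3(BJ)/def2-SVP, to the tenth.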